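The forecaster had no calculated number in front of it. All it could see was the drawing, the bonds that change and the method: `c1(ccc(C(=O)N[C@H]2C[C@@H]2[N:5](Cc2ccc(c(Cl)c2)Cl)CCC[CH2:8][Br:7])cc1)F>>c1c(ccc(C(N[C@H]2C[C@@H]2[N+:5]2([CH2:8]CCC2)Cc2cc(Cl)c(Cl)cc2)=O)c1)F.[Br-:7]`

As drawn, the step is a displacement of bromide by an amine of the same chain, which closes a ring.

The reactant has a neutral tertiary amine nitrogen, N5, carrying a cyclopropane carbon, a dichlorobenzyl group and a four-carbon chain. That chain ends at C8, which bears Br7. An amide sits on the next carbon of the cyclopropane ring. N5-C8 forms and C8-Br7 breaks. The product as drawn has a five-membered ring around a positively charged nitrogen, with bromide as a separate anion.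

The forecaster reasoned that making a cation and an anion out of one neutral molecule would be the main cost. It expected the four-carbon tether to bring the nitrogen lone pair close to C8 with only a modest penalty. The forecaster judged the nitrogen to be only a moderate nucleophile. It thought the cyclopropyl and dichlorobenzyl groups would draw on the lone pair. The forecaster argued that the aryl rings and the amide group could stabilise the developing charges, and that bromide would leave well. From this balance the forecaster inferred a value for the barrier. The forecaster pictured a late, strongly polarised transition state. It expected C8-Br7 to be stretched well beyond its normal length. It expected N5-C8 to be fairly advanced at the transition state and clearly longer than in the product, and it reasoned that the ring would favour a short contact.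

Now the calculation. The source of both geometries and energies is OrbMol v2, a neural network potential. Values are gas-phase free energy (1 atm, 298 K, low modes after Grimme), counted from the reactant-side minimum, unless said otherwise.

For this ring closure the climb comes out as a barrier that comes to 28.4 kcal/mol. The blind guess of 24.0 kcal/mol for the barrier lies 4.4 kcal/mol under the calculated value. Across the whole step the computation returns a reaction energy of 9.7 kcal/mol from one end of the path to the other, with the products together as an ion pair. One starting conformer stands behind the barrier.

GFN2-xTB gave the Wiberg bond orders. The two changing bonds carry a bond order of 0.36 for N5-C8 in the transition state and a bond order of 0.52 for C8-Br7.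

Now the bond that breaks. The optimised structures give a C8-Br7 separation of 1.95 Å at the start of the path and then C8-Br7 at 2.54 Å at the saddle point. The forecast of 2.60 Å for C8-Br7 is 0.06 Å longer than the calculated value.

The bond that forms comes last. In the calculation it has an N5-C8 separation of 1.52 Å at the product end of the path and then N5-C8 at 1.99 Å in the transition structure. The forecast of 2.02 Å for N5-C8 is 0.03 Å longer than the calculated value. The potential imitates ωB97M-V/def2-TZVPD. The uphill reaction energy belongs to the gas phase. A polar solvent stabilises the ammonium and bromide ions, and there such a ring closure runs downhill.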